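Which bonds change in the step `C[S@@:7](=[O:1])[CH2:2][CH2:3]CC#N>>C[S:7][OH:1].N#CC[CH:3]=[CH2:2]`, and what is its barrier?

As drawn, from left to right, this step is a sulfoxide syn elimination.

The reactant is a sulfoxide: S7 carries a methyl group, the oxygen O1 and the methylene carbon C2. C2 is bonded to C3, and C3 carries H3, a further hydrogen and a cyanomethyl group. In the step, H3 passes from C3 to O1: H3-C3 breaks and H3-O1 forms. C2-S7 breaks as well, and C3-C2 rises to a double bond. The products are two molecules. In one, S7 holds the methyl group and a hydroxyl group made up of O1 and the former H3, and the sulfur-oxygen bond is drawn single. The other is a nitrile with a terminal alkene: C2 is its methylene end, and C3 bears the cyanomethyl group.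

A barrier is counted from the reactant at its lowest located minimum; the structures are the gas-phase ones throughout, and a solvent model is laid on them in single-point calculations; the barriers told here are electronic energies, all at B3LYP-D3(BJ)/def2-SVP. This step's barrier is 27.5 kcal/mol in a conductor-like polarizable continuum model of acetonitrile and 26.9 kcal/mol in the SMD (solvation model based on density) continuum model of acetonitrile; the shift with the change of model is -0.6 kcal/mol. Looking at all 96 counted steps of this class, eight of ten shifts lie from -1.0 kcal/mol to -0.4 kcal/mol, around a median of -0.8 kcal/mol; this step is one of the counted; it lies within that span. Where a further step of this class comes in, take 0.8 kcal/mol off its barrier in the conductor-like model of acetonitrile to estimate the one in the SMD model of acetonitrile; the margin that goes with the estimate is 0.4 kcal/mol (so far does the span reach from its median); the margin speaks of the shift alone and leaves open whether either model is right. Taking this step as the case, 27.5 kcal/mol less 0.8 kcal/mol is 26.7 kcal/mol; computed in the SMD model of acetonitrile, the barrier is 26.9 kcal/mol, so that 0.2 kcal/mol lies between the two, inside the margin; with nothing taken off the gap would be 0.6 kcal/mol. Oxidised sulfur needs a larger basis than def2-SVP. On the same geometries the more reliable ωB97M-V/def2-TZVP puts this step's gas-phase barrier 12.6 kcal/mol higher than B3LYP-D3(BJ)/def2-SVP does.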